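`Cl[C:5]#[N+:7][N-:8]c1ccccc1.C[C:1]#[CH:4]`

How far does the barrier move when the methyl group on C1 of the alkyne gives way to a methoxymethyl group?

Let us put the methyl member on the board: `Cl[C:5]#[N+:7][N-:8]c1ccccc1.C[C:1]#[CH:4]>>C[c:1]1[c:5](Cl)[n:7][n:8](-c2ccccc2)[cH:4]1`. For the methoxymethyl member we swap the alkyne for `[CH:4]#[C:1]COC`, and the partner `Cl[C:5]#[N+:7][N-:8]c1ccccc1` stays as it is. Two bonds form, C5-C1 and N8-C4, and a five-membered ring closes through C1, C5, N7, N8 and C4.

Now let us place the change. The group stands on C1, an atom that forms a new bond. In the methoxymethyl member, a methoxy oxygen is attached to the carbon next to C1, while C4 carries its hydrogen in both members. That leaves us with some open questions. What happens to the barrier? Does the bond at C1 respond to the change, or the bond at C4? Does the end of the step respond too?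

Let us agree on a convention for the energies: unless the sentence names something else, read every energy as electronic energy at ωB97M-V/def2-TZVP on geometries from B3LYP-D3(BJ)/def2-SVP in the gas phase and every barrier as measured from the separated molecules. Comparing the two alkynes, going from the methyl member to the methoxymethyl member lowers the barrier in electronic energy above the separated molecules at ωB97M-V/def2-TZVP//B3LYP-D3(BJ)/def2-SVP in the gas phase by 2.4 kcal/mol, from 6.6 kcal/mol to 4.2 kcal/mol.

Let us turn to the transition states, with one definition for the bonds: by bond order is meant the Wiberg bond order in the IAO basis, at B3LYP-D3(BJ)/def2-SVP. We start from C5-C1, the bond at the carbon carrying the group, and then set N8-C4 beside it. How do the two stand in the methyl member? At the transition state of the methyl member, C5-C1 and N8-C4 are about equally far along. And what do we find in the methoxymethyl member? C5-C1 and N8-C4 are about equally far along at the transition state of the methoxymethyl member. Now we line the members up, bond by bond: The two members are about the same in the C5-C1 distance, the N8-C4 distance, the share of its change in bond order that C5-C1 has made and the share of its change in bond order that N8-C4 has made, all at the transition state. Where on the path do these saddle points stand? In the calculation, the transition state is early in both members.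

Next we look at where the step ends, at `C[c:1]1[cH:4][n:8](-c2ccccc2)[n:7][c:5]1Cl` and `COC[c:1]1[cH:4][n:8](-c2ccccc2)[n:7][c:5]1Cl`, each with C1 and C4 now in the ring. For these two rings, the reaction energy in electronic energy between the separate, relaxed molecules of the two sides at ωB97M-V/def2-TZVP//B3LYP-D3(BJ)/def2-SVP in the gas phase for the methoxymethyl member, -117.7 kcal/mol, is lower than that for the methyl member, -115.5 kcal/mol.

One more pair of barriers goes on the board beside the first, taken from the calculation that gave us the geometries: the barrier in electronic energy above the separated molecules at B3LYP-D3(BJ)/def2-SVP in the gas phase for the methoxymethyl member, 0.3 kcal/mol, is lower than that for the methyl member, 2.6 kcal/mol.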